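On the left of `O=C(C(F)(F)F)/[CH:7]=[S+:4]/[O-:6].COC(=O)[C:3]#[C:1]C(F)(F)F>>COC(=O)[C:3]1=[C:1](C(F)(F)F)[C@@H:7](C(=O)C(F)(F)F)[S:4][O:6]1`, C7 carries a trifluoroacetyl group and one hydrogen and is double-bonded to S4, which holds O6, with the positive charge on S4 and the negative charge on O6. Along the alkyne, C3 bears the ester group and C1 the trifluoromethyl group.

Which bonds must change? C7-C1 and O6-C3 are the two new bonds, and they close a five-membered ring of C3, C1, C7, S4 and O6. C7-S4 drops to a single bond, and C1-C3, a triple bond on the left, is the double bond of the ring. The step drawn here, read from left to right, is a 1,3-dipolar cycloaddition of a sulfine (a thiocarbonyl oxide) to an alkyne. This sulfine has two forms, and this step starts from the one with the larger group on carbon across from the oxygen; its barrier and reaction energy count from that form alone.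

How high is the barrier, and which of its several possible values is meant? The setting, unless another is named: electronic energy, ωB97M-V/def2-TZVP//B3LYP-D3(BJ)/def2-SVP, the gas phase, with a barrier measured from the separated molecules. For this saddle point the calculation finds a barrier of 19.0 kcal/mol at ωB97M-V/def2-TZVP//B3LYP-D3(BJ)/def2-SVP in the gas phase, in electronic energy, above the separated molecules.

What changes once the molecules vibrate? Zero-point energy is the vibrational energy that a molecule keeps even at absolute zero. With it, the step has a barrier of 19.7 kcal/mol at ωB97M-V/def2-TZVP//B3LYP-D3(BJ)/def2-SVP in the gas phase, in electronic energy with zero-point energy, above the separated molecules. Enthalpy comes next, with a barrier of 19.3 kcal/mol at ωB97M-V/def2-TZVP//B3LYP-D3(BJ)/def2-SVP in the gas phase, in enthalpy, above the separated molecules.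

And free energy? The step now shows a barrier of 35.8 kcal/mol at ωB97M-V/def2-TZVP//B3LYP-D3(BJ)/def2-SVP in the gas phase, in free energy (harmonic, 1 atm), above the separated molecules. The barrier, counted from the separated molecules, rises by 16.8 kcal/mol when free energy (harmonic, 1 atm) takes the place of electronic energy at B3LYP-D3(BJ)/def2-SVP in the gas phase. Treating the low modes after Grimme gives a barrier of 35.6 kcal/mol at ωB97M-V/def2-TZVP//B3LYP-D3(BJ)/def2-SVP in the gas phase, in free energy (low modes after Grimme, 1 atm), above the separated molecules.

Does the standard state matter? With harmonic modes, the other standard state yields a barrier of 33.9 kcal/mol at ωB97M-V/def2-TZVP//B3LYP-D3(BJ)/def2-SVP in the gas phase, in free energy (harmonic, 1 M), above the separated molecules. With the low modes after Grimme, it yields a barrier of 33.7 kcal/mol at ωB97M-V/def2-TZVP//B3LYP-D3(BJ)/def2-SVP in the gas phase, in free energy (low modes after Grimme, 1 M), above the separated molecules.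

How far does the barrier move when the geometries stay and the level changes? With the saddle point and the minima on both sides kept as optimised at B3LYP-D3(BJ)/def2-SVP, the barrier in electronic energy above the separated molecules in the gas phase comes to 8.4 kcal/mol at B3LYP-D3(BJ)/def2-SVP, 17.4 kcal/mol at B3LYP-D3(BJ)/def2-TZVP, 16.4 kcal/mol at PBE0-D3(BJ)/def2-TZVP, 14.5 kcal/mol at ωB97X-D/def2-SVP and 19.0 kcal/mol at ωB97M-V/def2-TZVP. Each can be set against the geometry's own level. For the same functional with the other basis set, with B3LYP-D3(BJ)/def2-SVP as the reference, B3LYP-D3(BJ)/def2-TZVP//B3LYP-D3(BJ)/def2-SVP gives a barrier, counted from the separated molecules, that is 9.0 kcal/mol higher, in electronic energy in the gas phase. For the next functional, with B3LYP-D3(BJ)/def2-SVP as the reference, PBE0-D3(BJ)/def2-TZVP//B3LYP-D3(BJ)/def2-SVP gives a barrier, counted from the separated molecules, that is 8.0 kcal/mol higher, in electronic energy in the gas phase. And for the one after it, with B3LYP-D3(BJ)/def2-SVP as the reference, ωB97X-D/def2-SVP//B3LYP-D3(BJ)/def2-SVP gives a barrier, counted from the separated molecules, that is 6.1 kcal/mol higher, in electronic energy in the gas phase.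

What does a surrounding continuum do? Going from the gas phase to a conductor-like polarizable continuum model of toluene at B3LYP-D3(BJ)/def2-SVP, in electronic energy, raises the barrier, counted from the separated molecules, by 1.2 kcal/mol. With the other model of the same solvent, going from the gas phase to the SMD (solvation model based on density) continuum model of toluene at B3LYP-D3(BJ)/def2-SVP, in electronic energy, raises the barrier, counted from the separated molecules, by 1.3 kcal/mol. The second solvent comes next: going from the gas phase to a conductor-like polarizable continuum model of acetonitrile at B3LYP-D3(BJ)/def2-SVP, in electronic energy, raises the barrier, counted from the separated molecules, by 2.1 kcal/mol. Its other model completes the set: going from the gas phase to the SMD (solvation model based on density) continuum model of acetonitrile at B3LYP-D3(BJ)/def2-SVP, in electronic energy, raises the barrier, counted from the separated molecules, by 1.7 kcal/mol.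

Where does the step lead? The step ends with a -50.1 kcal/mol reaction energy at ωB97M-V/def2-TZVP//B3LYP-D3(BJ)/def2-SVP in the gas phase, in electronic energy, between the minima at the two ends of the path. It also shows a -57.9 kcal/mol reaction energy at B3LYP-D3(BJ)/def2-SVP in the gas phase, in electronic energy, between the minima at the two ends of the path.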